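`c1ccc([C:1]([CH:6]=[C:9]=[O:10])=[O:5])cc1.CC(=O)OC[CH:3]=[O:8]>>CC(=O)OC[C@@H:3]1[O:5][C:1](c2ccccc2)=[CH:6][C:9](=[O:10])[O:8]1`

`CC(C)O[C:1](=[O:5])[CH:6]=[C:9]=[O:10].CC(=O)OC[CH:3]=[O:8]>>CC(=O)OC[C@H:3]1[O:5][C:1](OC(C)C)=[CH:6][C:9](=[O:10])[O:8]1`

One class holds both reactions shown: taken from left to right as drawn, either one is a [4+2] cycloaddition of an alpha-oxoketene with a carbonyl compound to a 1,3-dioxin-4-one.

Same in both: the aldehyde partner, with C3 as its carbonyl carbon and O8 as its oxygen, and the skeleton of the other partner, where O5 is double-bonded to C1, C1 is joined to C6, and C6 carries the ketene carbon C9 with O10 on it. Left-hand side of each reaction: two separate molecules, this aldehyde and an alpha-oxoketene. Right-hand side of each: one molecule with a six-membered ring. That ring runs through C3, O5, C1, C6, C9 and O8.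

Two bonds are new on the right: O5-C3 and C9-O8. C1-C6 rises to a double bond. O5-C1 drops to a single bond. C3-O8 drops to a single bond. C6-C9 drops to a single bond. No link between two atoms is gone altogether.

The one changed group sits on C1. In the phenyl member it is a phenyl ring, attached through a ring carbon; in the isopropoxy member it is an isopropoxy group, attached through its oxygen. On the left-hand side C1 is a carbonyl carbon; on the right-hand side it is a ring carbon. So on both sides the group stands directly on an atom whose bonds change.

Reaction energies are ranked with their signs, the more negative being the lower, and not ranked at 1.0 kcal/mol or less apart; only the medium changes; the reaction energies stay electronic and at B3LYP-D3(BJ)/def2-SVP; one definition serves both members: right-hand side less left-hand side, taken between the separate, relaxed molecules of the two sides; the structures of reactants and products were optimised once, in the gas phase, and both media use them.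

The reaction energies in the gas phase are -33.1 kcal/mol (the phenyl member) and -22.9 kcal/mol (the isopropoxy member); the two differ by 10.2 kcal/mol, with the phenyl member the lower.

In a conductor-like polarizable continuum model of toluene the reaction energy of the phenyl member is -32.0 kcal/mol and that of the isopropoxy member -22.3 kcal/mol; the difference comes to 9.7 kcal/mol, and the lower value belongs to the phenyl member.

Subtracting the phenyl member's reaction energy from the isopropoxy member's gives the energy of a formal exchange: the isopropoxy member's reaction forwards, the phenyl member's backwards.

The phenyl member's reaction energy shifts by +1.1 kcal/mol between the gas phase and the conductor-like model of toluene; the isopropoxy member's shifts by +0.6 kcal/mol; that takes the difference from +10.2 kcal/mol to +9.7 kcal/mol: a change of 0.5 kcal/mol.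

From 468 reactions of this class 824 pairs were formed and counted: signs aside, the median is 0.9 kcal/mol for a reaction energy's shift and 0.3 kcal/mol for a difference's change, and 0.6 kcal/mol bounds the change in eight pairs out of ten; for the 551 pairs that can be ranked in the gas phase, the ranking in the conductor-like model of toluene is the same in 524, reversed in none and too close to call in 27; this pair is part of that count.

For one more pair from the class, take the difference as it stands in the gas phase and use that value in the conductor-like model of toluene: eight pairs out of ten stay within 0.6 kcal/mol; the ranking is kept in 524 of 551 ranked pairs; the 0.3 kcal/mol of a difference compares with 0.9 kcal/mol for a reaction energy on its own: at least double; agreement between the two settings is counted; the accuracy of the continuum model is a separate matter.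

This pair: a change of 0.5 kcal/mol in the difference, within the 0.6 kcal/mol that covers eight pairs in ten; and the phenyl member keeps the lower reaction energy from the gas phase to the conductor-like model of toluene.

How often such an estimate holds was counted on some computed cases of the class; for further cases it may hold less often.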